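At the reactant end of the path no bond has started to change, and the whole step stands as `CC(=O)O[C:2]1=[CH:6][CH2:8]S[CH2:9]1>>CC(=O)O[c:2]1[cH:6][cH:8]s[cH:9]1.[H][H]`. As drawn, from left to right, this step is a loss of dihydrogen from a five-membered ring (a 1,4-elimination across the ring).

The left-hand molecule, `CC(=O)O[C:2]1=[CH:6][CH2:8]S[CH2:9]1`, is a dihydrothiophene. Its ring has five atoms, four carbons and one sulfur, and it bears one carbon-carbon double bond. Going round the ring by the labels, C2 is doubly bonded to C6, C6 is singly bonded to C8, C8 is bonded to the sulfur, the sulfur is bonded to C9, and C9 closes the ring at C2. C2 bears the acetyloxy group through its ester oxygen and has no hydrogen. C6 bears one hydrogen. C8 and C9 are the two ring methylene carbons, and each stands directly on the sulfur. These two carbons are the reacting carbons: H8 sits on C8 and H9 sits on C9. The two are not bonded to each other, and the sulfur is their common neighbour. Their other neighbours differ: C8 is attached to C6, the ring carbon with a hydrogen, and C9 is attached to C2, the ring carbon with the ester group. The sulfur itself bears no substituent.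

One molecule goes in and two come out. One bond forms, H8-H9, between the two hydrogens. Two bonds break, H8-C8 and C9-H9. Each of the reacting carbons keeps its second hydrogen. Within the ring, with the double bonds of the product written out, C8-C6 rises to a double bond, C2-C9 rises to a double bond, and C6-C2 drops to a single bond. The acetyloxy group stays on C2 through the step. The right-hand side consists of dihydrogen, `[H][H]`, and a thiophene, `CC(=O)O[c:2]1[cH:6][cH:8]s[cH:9]1`, whose ring bears that ester group on C2 and one hydrogen on each of its other three carbons.

At B3LYP-D3(BJ)/def2-SVP in the gas phase: electronic energies, counted from the minimum at the reactant end of the path; a bond's progress is the share made of its change in Wiberg bond order between the path's two ends. The barrier comes to 61.6 kcal/mol, the reaction energy to +16.8 kcal/mol. The saddle point in numbers: H8-H9 1.03 Å (bond order 0.45), H8-C8 1.54 Å (bond order 0.45) and C9-H9 1.54 Å (bond order 0.44). The 128 steps of its class, computed alike, have a median of 47% for how far the three forming and breaking bonds have come at the saddle point, and eight of ten lie between 45% and 55%; here it is 50% on the mean: this step lies inside that span. Of these steps the half with a reaction energy of +10.1 kcal/mol or under has its saddle points at a median of 45%, the other half at 48%: in this class the bonds have come less far at the saddle points of the less uphill steps; this step is of the more uphill half. Three classes, computed alike and ordered by their median reaction energies, each with that median and, behind it, the median of how far the bonds have come at its saddle points: 57 steps of the kind a 1,3-dipolar cycloaddition of an azomethine imine to an alkyne: -58.7 kcal/mol, 24%; 66 steps of the kind a transfer of two hydrogens from formic acid to a carbonyl group, drawn as one step: -17.7 kcal/mol, 42%; this step's own class, 128 steps: +10.1 kcal/mol, 47%. Within 8 points of the median of this step's class: there lie eight of ten or more of its steps, and so much a next step of the class has to allow for; less far the less uphill that next step is.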